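The ring in which the bonds change has six atoms at the saddle point of the step `CO[C:9]([O:6][C@@H:3](c1ccc(F)cc1)[CH:8]=[CH2:2])=[CH2:4]>>CO[C:9](=[O:6])[CH2:4][CH2:2]/[CH:8]=[CH:3]/c1ccc(F)cc1`: C4, C9, O6, C3, C8 and C2, closed through the new bond C4-C2. The step drawn here, read from left to right, is a Claisen-type [3,3]-sigmatropic rearrangement of an allyl vinyl or allyl aryl ether, sulfide or amine. At the saddle point these six atoms lie roughly as in the boat form of cyclohexane, not as in its chair form.

What has to change can be read from the drawings. In the reactant, C9 bears O6, a methoxy group and a double bond to C4. C3 bears O6, C8 and the fluorophenyl group, and C8 is doubly bonded to C2. So C4-C2 forms and O6-C3 breaks. C9-O6 rises to a double bond, and C4-C9 drops to a single bond. C3-C8 rises to a double bond, and C8-C2 drops to a single bond. The product carries an ester group at C9, and the fluorophenyl group now stands on a double bond drawn trans.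

Where do the energies of this step come from? The saddle point and the minima on both sides were optimised at B3LYP-D3(BJ)/def2-SVP, and each further level here is a single point on those geometries. How high is the barrier at the level of the geometries, and where does the step end? For all that comes, energies are given in electronic energy at B3LYP-D3(BJ)/def2-SVP in the gas phase and a barrier is counted from the reactant at its lowest located minimum, unless something else is named. The step faces an 18.7 kcal/mol barrier above the reactant at its lowest located minimum, in electronic energy at B3LYP-D3(BJ)/def2-SVP in the gas phase. It ends with a reaction energy that comes to -38.7 kcal/mol between the reactant and the product, each at its lowest located minimum, in electronic energy at B3LYP-D3(BJ)/def2-SVP in the gas phase.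

What does the next level give for the same structures? Here the step faces a 25.9 kcal/mol barrier above the reactant at its lowest located minimum, in electronic energy at M06-2X/6-31G(d)//B3LYP-D3(BJ)/def2-SVP in the gas phase. Its end lies at a reaction energy that comes to -38.2 kcal/mol between the reactant and the product, each at its lowest located minimum, in electronic energy at M06-2X/6-31G(d)//B3LYP-D3(BJ)/def2-SVP in the gas phase. Set against B3LYP-D3(BJ)/def2-SVP, M06-2X/6-31G(d)//B3LYP-D3(BJ)/def2-SVP raises the barrier, counted from the reactant at its lowest located minimum, by 7.2 kcal/mol; both barriers are in electronic energy in the gas phase.

One question remains open: what does the last level give on these structures? The calculation finds a 23.3 kcal/mol barrier above the reactant at its lowest located minimum, in electronic energy at ωB97X-D/6-311+G(d,p)//B3LYP-D3(BJ)/def2-SVP in the gas phase. For the whole step there is a reaction energy that comes to -40.5 kcal/mol between the reactant and the product, each at its lowest located minimum, in electronic energy at ωB97X-D/6-311+G(d,p)//B3LYP-D3(BJ)/def2-SVP in the gas phase. Set against B3LYP-D3(BJ)/def2-SVP, ωB97X-D/6-311+G(d,p)//B3LYP-D3(BJ)/def2-SVP raises the barrier, counted from the reactant at its lowest located minimum, by 4.6 kcal/mol; both barriers are in electronic energy in the gas phase.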